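`C[C:7]([O:3][C@H:4](c1ccoc1)[CH:9]=[CH2:6])=[CH2:2]`

This case opens on an ether oxygen, O3, with two different carbons on its flanks. On one side stands C7, which carries a methyl group and a double bond to the methylene end C2. On the other stands C4, a stereocentre bearing a hydrogen, a furan ring and the vinyl group whose carbons are C9 and C6. The furan ring is attached through a carbon that is not adjacent to its ring oxygen. The reaction as drawn is `C[C:7]([O:3][C@H:4](c1ccoc1)[CH:9]=[CH2:6])=[CH2:2]>>C[C:7](=[O:3])[CH2:2][CH2:6]/[CH:9]=[CH:4]/c1ccoc1`.

Read along the chain, the atoms run C2, C7, O3, C4, C9, C6, with a double bond at each end of the chain and O3-C4 in its middle. This is the allyl vinyl ether array of a Claisen rearrangement. One bond forms and one breaks. C2-C6 forms, joining the two methylene ends. O3-C4 breaks, parting the oxygen from the carbon that bears the furan ring. The other four bonds of the chain change order. C7-O3 rises to a double bond, and this is the ketone carbonyl of the product. C2-C7 drops to a single bond. C9-C6 drops to a single bond. C4-C9 rises to a double bond. In the product, the methyl group and C2 stand on the carbonyl carbon C7, and C2 and C6 are two methylene groups in a row. The double bond C4-C9 carries the furan ring, drawn trans to the chain. C4 is no stereocentre in the product: it is an alkene carbon bearing a hydrogen and the furan ring. The furan ring and the methyl group keep all their bonds. At the saddle point, the six reacting atoms form a ring in a boat shape.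

No structure was relaxed in a solvent: each number there rests on single points at the gas-phase geometries and is set against the gas phase; energies are electronic, at B3LYP-D3(BJ)/def2-SVP, the barrier counted from the minimum at the reactant end of the path; 0.5 kcal/mol or less counts as about the same. The calculation gives this rearrangement a barrier of 23.2 kcal/mol in the gas phase. The conductor-like model lowers the barrier by 1.8 kcal/mol in acetonitrile and lowers it by 0.9 kcal/mol in toluene. SMD lowers the barrier by 1.5 kcal/mol in acetonitrile and lowers it by 0.9 kcal/mol in toluene. For each solvent the two continuum models, the conductor-like one and SMD, give barriers within 0.5 kcal/mol of each other. The charges are IAO charges. The labelled atoms are, as drawn, the methylene carbon C2, the enol ether carbon C7, the ether oxygen O3, the carbon C4 that bears the furan ring, and the vinyl carbons C9 and C6: C2-C6 forms, O3-C4 breaks, C7-O3 rises to a double bond, C4-C9 rises to a double bond, C2-C7 drops to a single bond and C9-C6 drops to a single bond. At the transition state the labelled atoms bear about as much charge, signs aside, as at the reactant end of the path. Take 100 steps computed alike whose labelled atoms bear about as much charge, signs aside, at the transition state: acetonitrile in the conductor-like model lowers the barrier in 51 of them, leaves it about the same in 33 and raises it in 16; this step is among the 51 with the lower barrier; in SMD acetonitrile lowers this step's barrier.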